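What has to change in the step `O[c:1]1cc[c:6]([O:8][CH2:4][CH:10]=[CH2:5])[cH:3][cH:11]1>>O[C:1]1=[CH:11][C@H:3]([CH2:5][CH:10]=[CH2:4])[C:6](=[O:8])C=C1`, and how high is the barrier for it?

Start with the bonds that are made and broken: C3-C5 forms, and O8-C4 breaks. Those labels tell you where to look. In the reactant, O8 is the ether oxygen on the ring carbon C6, and it carries an allyl chain. C4 is the methylene attached to O8, C10 is the middle carbon, and C5 is the terminal methylene end, joined to C10 by the double bond. C3 is a ring carbon that bears a hydrogen and stands next to C6. C1 is the ring carbon with the hydroxyl group, across the ring from C6, and C11 stands between C3 and C1. The ring here is a benzene ring.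

Now look at the product. The chain is attached to C3 through C5, and C4 is the terminal methylene end, so the chain has turned round. O8 carries no chain and is the ketone oxygen on C6. Bond by bond, C6-O8 rises to a double bond, and C3-C6 drops to a single bond. In the chain, C4-C10 rises to a double bond, and C10-C5 drops to a single bond. The changes reach beyond those atoms: C3-C11 drops to a single bond, and C11-C1 rises to a double bond. C1 keeps its hydroxyl group. C3 keeps its hydrogen and carries the chain as well, and it is a stereocentre in the product. The ring as drawn there is a six-membered ring with a ketone and two carbon-carbon double bonds. All of this happens in the same step. At the saddle point, six of the eight labelled atoms, C3, C5, C10, C4, O8 and C6, form a ring in a boat shape, and C3-C11 and C11-C1 lie outside that ring.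

Each number in a solvent rests on single points at the gas-phase geometries, in electronic energy at B3LYP-D3(BJ)/def2-SVP, and is set against the gas phase; the barrier is counted from the minimum at the reactant end of the path; up to 0.5 kcal/mol counts as about the same. For this step the calculation finds a barrier of 36.4 kcal/mol in the gas phase. For acetonitrile, the conductor-like model lowers the barrier by 1.9 kcal/mol; SMD lowers it by 1.3 kcal/mol. For toluene, the conductor-like model lowers the barrier by 1.0 kcal/mol; SMD lowers it by 0.6 kcal/mol. Of the two solvents in the conductor-like model, acetonitrile gives the lower barrier, by 0.9 kcal/mol. The charges are IAO charges. The labelled atoms are, as drawn, the ring carbons C1, C3, C6 and C11, the oxygen O8 and the chain carbons C4, C5 and C10, and at them C3-C5 forms, O8-C4 breaks, C6-O8, C4-C10 and C11-C1 rise to double bonds, and C3-C6, C10-C5 and C3-C11 drop to single bonds. At the transition state the labelled atoms bear 0.29 e more charge, signs aside, than at the reactant end of the path. Of every 100 of the 2,962 steps computed alike whose labelled atoms bear over 0.10 e more charge, signs aside, at the transition state, acetonitrile in the conductor-like model lowers the barrier in 71, leaves it about the same in 20 and raises it in 9: this step is one of the 71 with the lower barrier; in SMD acetonitrile lowers this step's barrier.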